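A: Here is the step as drawn: `c1(cc([c:3]c(c1O)OC)OC[CH:7]=[CH2:6])[C@@H]1OC(=O)c2c(O)cc(C)c(c21)O>>c1c(c(O)c2c(c1O)C(O[C@H]2c1cc2OC[C@@H:7]([c:3]2c(OC)c1O)[CH2:6])=O)C`. C3 is the radical carbon on the aromatic ring. One ring neighbour of C3 carries the methoxy group, and the other carries the oxygen of the allyl ether. That oxygen reaches C7 through a methylene group.

B: And C7 itself?

A: C7 is the inner alkene carbon. It bears one hydrogen and is doubly bonded to the terminal carbon C6.

B: Which bonds change?

A: One bond forms, C7-C3. C6-C7 turns into a single bond, and in the product the radical centre is C6.

B: What kind of step is that?

A: The change drawn is an attack of an aryl radical on an allyl group that closes a five-membered ring.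

B: Then three questions stay open. How close are C7 and C3 at the saddle point? How much has C6-C7 stretched there? How high is the climb?

A: The optimised structure has C7-C3 measuring 2.27 Å at the transition state, beside C6-C7 of length 1.35 Å at the saddle point.

B: What are the values on either side of it?

A: For comparison there is a C6-C7 distance of 1.32 Å at the path's start, and then a C6-C7 distance of 1.48 Å at the end of the path. With that goes a C7-C3 distance of 1.51 Å at the path's product end.

B: Now the energies. How large is the barrier, and where does the step finish?

A: For these numbers, barriers count from the minimum on the reactant side, in gas-phase free energy (1 atm, 298 K, Grimme's treatment of low modes). Both geometries and energies were obtained with OrbMol v2, a neural network potential. The computation finds a 3.0 kcal/mol barrier. For the step as a whole there is a reaction energy that comes to -31.3 kcal/mol from one end of the path to the other. The barrier belongs to a single starting conformer. The potential imitates ωB97M-V with def2-TZVPD.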